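At the reactant end of the path stand two molecules, and the step as drawn is `COC(=O)[N-:6][N+:4](C)=[CH2:8].CC(C)[C:1]#[CH:2]>>COC(=O)[N:6]1[N:4](C)[CH2:8][CH:2]=[C:1]1C(C)C`. As drawn, from left to right, this step is a 1,3-dipolar cycloaddition of an azomethine imine to an alkyne.

One molecule, `[CH2:8]=[N+:4](C)[N-:6]C(=O)OC`, is built around two adjacent nitrogens. N4 carries a methyl group and a formal positive charge and is double-bonded to the methylene carbon C8. N6 carries a formal negative charge and the methoxycarbonyl group. The other molecule, `[CH:2]#[C:1]C(C)C`, is a terminal alkyne: C1 bears the isopropyl group and is triple-bonded to C2, which bears the one alkyne hydrogen. Two bonds form. C8-C2 links the methylene end of the nitrogen compound to the terminal carbon of the alkyne, and N6-C1 links the negatively charged nitrogen to the carbon that bears the isopropyl group. The product, `COC(=O)[N:6]1[C:1](C(C)C)=[CH:2][CH2:8][N:4]1C`, holds a five-membered ring. In it C8-N4 is drawn as a single bond and C2-C1 as a double bond, while the nitrogen-nitrogen bond stays as it was.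

Three things are open: where the transition state lies, how high it stands, and how the two new bonds share the path. What follows is electronic energy at B3LYP-D3(BJ)/def2-SVP in the gas phase, with each barrier counted from the complex of the two partners, wherever nothing else is named. The charges are IAO charges and the bond orders are of Wiberg's kind, in the IAO basis.

Where does the transition state lie? The transition state comes at 25% of the stretch of the path in which the bonds change. Turning to the pairs C8, C2 and N6, C1, at 25% of the stretch of the path in which the bonds change, the electronic energy at B3LYP-D3(BJ)/def2-SVP in the gas phase is 8.2 kcal/mol above the complex of the two partners, with C8-C2 at 2.20 Å (bond order 0.32), N6-C1 at 2.50 Å (0.18).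

How high is that climb? The calculation gives an 8.2 kcal/mol barrier above the complex of the two partners, in electronic energy at B3LYP-D3(BJ)/def2-SVP in the gas phase. Beside it stands a 10.3 kcal/mol barrier above the complex of the two partners, in electronic energy at ωB97M-V/def2-TZVP//B3LYP-D3(BJ)/def2-SVP in the gas phase.

How far have the two forming bonds come at that saddle point? The two forming bonds have made 23% of their change in bond order at the transition state, on average: by that measure (under 40% early, over 60% late) it is early; where it lies on the way, in per cent of the stretch, is another measure.

Do the two new bonds change in step, or one and then the other? Along the path C8-C2 changes before N6-C1. For the midpoints of the two bonds, C8-C2 reaches half of its change at 35% of the stretch of the path in which the bonds change, and N6-C1 reaches half of its change at 55% of that stretch. The path runs in one stage.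

Next, the atoms to look at are N6 and C1, with C8 and C2 beside them: at 77% of the stretch of the path in which the bonds change, the electronic energy at B3LYP-D3(BJ)/def2-SVP in the gas phase is 34.0 kcal/mol below the complex of the two partners, with C8-C2 at 1.54 Å (bond order 0.98), N6-C1 at 1.74 Å (0.79).

From the point at 77% of that stretch the energy has 28.0 kcal/mol yet to fall to the minimum at the product end of the path. The path as a whole has a -62.0 kcal/mol reaction energy between the minima at the two ends of the path, in electronic energy at B3LYP-D3(BJ)/def2-SVP in the gas phase.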